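Let us read what we have on the board, group by group: `C=C/[C:9](OC(F)(F)F)=[CH:7]\[CH:3]=[CH:6]/[CH3:8]>>C=C[C@@H:9](OC(F)(F)F)/[CH:7]=[CH:3]\[CH:6]=[CH2:8]`. On the left, C9 carries a trifluoromethoxy group and a vinyl group, and it is double-bonded to C7. At the other end of the chain, C8 is a methyl carbon on C6, and H8 is one of its hydrogens. C9 has no hydrogen in the reactant; in the product it has H8.

So the H8-C8 bond breaks and the H8-C9 bond forms. Along the chain between them, C7-C9 drops to a single bond and C3-C7 rises to a double bond. C6-C3 drops to a single bond, and C8-C6 rises to a double bond. The step drawn here, read from left to right, is a [1,5]-sigmatropic hydrogen shift.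

The saddle point and the minima on both sides were optimised at B3LYP-D3(BJ)/def2-SVP. Those structures then serve for single points at two further levels. How high is the barrier at each level, and how far apart do the values stand? The setting, unless another is named: electronic energy, B3LYP-D3(BJ)/def2-SVP, the gas phase, with a barrier measured from the reactant at its lowest located minimum.

At the level of the optimisation, we write down a barrier that comes to 40.0 kcal/mol above the reactant at its lowest located minimum, in electronic energy at B3LYP-D3(BJ)/def2-SVP in the gas phase. A single point with another basis set on those structures yields a barrier that comes to 41.3 kcal/mol above the reactant at its lowest located minimum, in electronic energy at B3LYP-D3(BJ)/6-31G(d)//B3LYP-D3(BJ)/def2-SVP in the gas phase. With another functional and the basis set kept, the board gets a barrier that comes to 40.6 kcal/mol above the reactant at its lowest located minimum, in electronic energy at ωB97X-D/def2-SVP//B3LYP-D3(BJ)/def2-SVP in the gas phase.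

Now the product, in the same order of levels. What reaction energy goes with each one? The level of the optimisation gives a reaction energy that comes to 9.8 kcal/mol between the reactant and the product, each at its lowest located minimum, in electronic energy at B3LYP-D3(BJ)/def2-SVP in the gas phase. The single point with the other basis set yields a reaction energy that comes to 9.9 kcal/mol between the reactant and the product, each at its lowest located minimum, in electronic energy at B3LYP-D3(BJ)/6-31G(d)//B3LYP-D3(BJ)/def2-SVP in the gas phase. The single point with the other functional yields a reaction energy that comes to 8.3 kcal/mol between the reactant and the product, each at its lowest located minimum, in electronic energy at ωB97X-D/def2-SVP//B3LYP-D3(BJ)/def2-SVP in the gas phase.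

We return to the barrier and set each single point beside the level of the optimisation. For the change of basis set, from B3LYP-D3(BJ)/def2-SVP to B3LYP-D3(BJ)/6-31G(d)//B3LYP-D3(BJ)/def2-SVP the barrier, counted from the reactant at its lowest located minimum, rises by 1.3 kcal/mol; both barriers are in electronic energy in the gas phase. For the change of functional, from B3LYP-D3(BJ)/def2-SVP to ωB97X-D/def2-SVP//B3LYP-D3(BJ)/def2-SVP the barrier, counted from the reactant at its lowest located minimum, moves by 0.6 kcal/mol: the two values count as about the same; both barriers are in electronic energy in the gas phase.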